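The reaction as drawn is `COC(=O)O[C@@H]1C[C@@H:5]2[CH:9]=[CH:2][C@H:3]1[N:7]=[N:4]2>>COC(=O)O[C@@H]1C[CH:5]=[CH:9][CH:2]=[CH:3]1.[N:4]#[N:7]`. C3 and C5 each carry one hydrogen, and they hold the two ends of the nitrogen-nitrogen double bond, with N7 on C3 and N4 on C5. Next to C3 stands the ring carbon bearing the methyl carbonate group, and next to C5 stands a ring methylene. As drawn, from left to right, this step is a retro-Diels-Alder loss of dinitrogen from the bicyclic adduct of an azine and an alkene. Three bridges join C3 and C5 in the reactant: the N4-N7 unit, the C2-C9 double bond, and the saturated pair of carbons made up of the carbonate-bearing carbon and the methylene. Two bonds break, C5-N4 and N7-C3, and this frees N4 and N7 as dinitrogen, in which N4-N7 is a triple bond. The new carbon product is a cyclohexadiene: C5-C9 and C3-C2 each rise to a double bond, and C2-C9 drops to a single bond. C3 and C5 now bear one hydrogen and no nitrogen. On geometries from B3LYP-D3(BJ)/def2-SVP throughout: electronic energies in the gas phase, with barriers from the reactant at its lowest located minimum. Between B3LYP-D3(BJ)/def2-SVP and B3LYP-D3(BJ)/def2-TZVP this step's barrier moves by -1.3 kcal/mol: from 6.0 kcal/mol to 4.7 kcal/mol. Among the 376 steps of its class computed alike the median move is -1.3 kcal/mol; between -1.5 kcal/mol and -1.1 kcal/mol lie eight of ten: this step lies inside that span. The barrier at B3LYP-D3(BJ)/def2-TZVP of a next step computed alike is estimated by its barrier at B3LYP-D3(BJ)/def2-SVP with the class's median added, give or take 0.2 kcal/mol: in the class itself that held for eight of ten or more of the steps. Left as it stands, this step's 6.0 kcal/mol at B3LYP-D3(BJ)/def2-SVP lies 1.3 kcal/mol from its barrier at B3LYP-D3(BJ)/def2-TZVP; adding the median gives 4.7 kcal/mol and leaves 0.0 kcal/mol: within the allowance. This step belongs to the 376 steps counted.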